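Student: What happens when a methyl-substituted six-membered ring with three nitrogens meets an alkene that carries an aldehyde group, and how high is the way across?

Tutor: Look at which groups sit where. In the ring, `C[c:5]1[n:9][cH:8][cH:2][n:4][n:11]1`, a methyl group stands on C5, whose ring neighbours are N9 and N11. C2 carries a hydrogen, and its ring neighbours are C8 and N4. The ring has six atoms, three of them nitrogen, and C5 and C2 lie opposite each other across it, with N9 and C8 on one side and N11 and N4 on the other. In the alkene, `C/[CH:7]=[CH:10]/C=O`, C7 carries a methyl group and C10 carries the aldehyde group. So each end of the alkene bears a different group, and the two ring carbons that take part differ as well.

Now put the two partners together as drawn: `C[c:5]1[n:9][cH:8][cH:2][n:4][n:11]1.C/[CH:7]=[CH:10]/C=O>>C[C@@:5]12[N:9]=[CH:8][C@@H:2]([N:4]=[N:11]1)[C@H:10](C=O)[C@H:7]2C`.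

As drawn, from left to right, this step is a Diels-Alder reaction of an azine with an alkene.

Read the right-hand side atom by atom. Two bonds form, C5-C7 and C2-C10. The drawn product has three bridges of two atoms each between C5 and C2: N11 with N4, N9 with C8, and C7 with C10. In that drawing N11-N4 and N9-C8 each rise to a double bond, and C7-C10 drops to a single bond. The ring bonds C5-N11, N4-C2, C5-N9 and C8-C2 drop to single bonds. The aldehyde group stays as drawn on both sides.

What might one guess from this alone? One would expect C5-C7 to be costly because it joins two carbons that each carry a methyl group. The forecaster reasoned that the orbital coefficient at C5 should be reduced. It reasoned that unsubstituted C2 should have the largest coefficient of the two ring ends. It argued that C10 beside the aldehyde should have the larger coefficient of the two alkene carbons. It concluded that C2-C10 should form first and that C5-C7 should lag. The forecaster judged the alkene a poor donor, and it concluded that the transition state should be central. It expected a single stage with one transition state and no intermediate. The forecaster argued that poor orbital matching and the cost of pyramidalizing C5 would govern the barrier, and it guessed a value for that barrier.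

Now let us walk the path from the reactant end, and two conventions apply from here on. Unless something else is named, an energy here is an electronic energy at B3LYP-D3(BJ)/def2-SVP in the gas phase, and a barrier is counted from the complex of the two partners. By bond order is meant the Wiberg bond order in the IAO basis, by charge the IAO charge.

Where do the atoms of the two new bonds stand near the start? In the calculation, at 3% of the stretch of the path in which the bonds change the electronic energy at B3LYP-D3(BJ)/def2-SVP in the gas phase is 12.5 kcal/mol above the complex of the two partners, with C5-C7 at 2.61 Å (bond order 0.06), C2-C10 at 2.59 Å (0.05).

Where on the path does the top of the climb lie? The transition state comes at 56% of the stretch of the path in which the bonds change. The blind forecast that the transition state would be central holds: judged by how far the bond changes have come, the transition state is central.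

How high is that top? The calculation finds a 27.6 kcal/mol barrier in electronic energy above the complex of the two partners at B3LYP-D3(BJ)/def2-SVP in the gas phase. Beside it stands a 28.5 kcal/mol barrier in electronic energy above the complex of the two partners at ωB97M-V/def2-TZVP//B3LYP-D3(BJ)/def2-SVP in the gas phase. On the height, the blind forecast of 25.0 kcal/mol for the barrier in electronic energy above the complex of the two partners at B3LYP-D3(BJ)/def2-SVP in the gas phase lies 2.6 kcal/mol under the calculated value.

Do C5-C7 and C2-C10 change together or one after the other? Take each bond in turn. C5-C7 is half changed at 58% of the stretch of the path in which the bonds change, and C2-C10 is half changed at 59% of that stretch. C5-C7 and C2-C10 are about equally far along at the transition state. The sequence of the two bonds: the blind forecast that C2-C10 would change before C5-C7 along the path does not hold: along the path C5-C7 and C2-C10 change together.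

And the form of the whole path? The forecast that the path would run in one stage holds: the path has a single stage.

Now look at the same two bonds at the far end of the stretch. On the computed path, at 100% of the stretch of the path in which the bonds change the electronic energy at B3LYP-D3(BJ)/def2-SVP in the gas phase is 4.9 kcal/mol above the complex of the two partners, with C5-C7 at 1.67 Å (bond order 0.87), C2-C10 at 1.64 Å (0.88).

At 100% of that stretch the path is not yet at its end: the energy there lies 4.0 kcal/mol above the minimum at the product end of the path. The calculation gives a reaction energy in electronic energy between the minima at the two ends of the path at B3LYP-D3(BJ)/def2-SVP in the gas phase that comes to 0.9 kcal/mol. For steps of this kind the more reliable ωB97M-V/def2-TZVP puts the reaction energy about 6 kcal/mol lower than B3LYP-D3(BJ)/def2-SVP does, which would make it about -5 kcal/mol for this step. In electronic energy the step is therefore downhill, not uphill.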